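The bonds that change belong to a cobalt hydride that holds the alkene of an allyl tetrahydropyridine side-on, `[CoH:3]<-1(<-[P:4](c2ccccc2)(c2ccccc2)c2ccccc2)(<-[C-:1]#[O+])(<-[C-]#[O+])<-[CH:6](CN2CCC(c3ccccc3)=CC2)=[CH2:5]1>>[Co:3]([CH2:5][CH2:6]CN1CCC(c2ccccc2)=CC1)(<-[P:4](c1ccccc1)(c1ccccc1)c1ccccc1)(<-[C-]#[O+])<-[C-:1]#[O+]`. C6-H3 forms, and Co3-H3 and Co3-C6 pass into an agostic contact. What happens here is a hydride shift from cobalt to the inner carbon of a bound alkene. The product is a cobalt alkyl, with Co3 bonded to C5 and the tetrahydropyridine ring at the end of the side chain, where a phenyl group sits on the ring alkene. At the start Co3 holds triphenylphosphine and two carbon monoxide ligands. Both energies and geometries were taken from OrbMol v2, which is a neural network potential; OrbMol v2 imitates ωB97M-V/def2-TZVPD, and a small network taught at this level on similar steps corrected energies and geometries alike. The alkene starts lined up with the bond from Co3 to H3. At the start P4 stands opposite H3 on Co3, and at the end it still stands opposite H3.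

The forecaster had the drawing, the kind of step, the method and a note on the starting form, but no number. The forecaster read the starting complex as an electron-rich, saturated hydride, with one bulky, strongly donating phosphine and two carbon monoxide ligands that accept electron density back from the metal. It reasoned that the alkene needed little reorganisation beforehand, and that H3, small and mobile with a nondirectional orbital, could slide to C6 at modest cost. It judged that P4 weakened the bond from cobalt to H3 somewhat, while its donation strengthened back-bonding into the alkene and offset part of that help. It expected the metal-carbon bond to form easily at the unhindered C5, and it gave the side chain beside C6 only a mild steric and inductive influence. It weighed the lost side-on donation and the unsaturated metal against a new carbon-hydrogen bond, a metal-alkyl bond and an agostic contact partly filling the vacant site, and it expected a slightly downhill step. It pictured the saddle point as a tight four-centred arrangement with a fairly early transfer, in which the bond from cobalt to H3 stretched only modestly while H3 stayed well away from C6.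

The calculated profile can now be set beside those reasons. The zero is the first minimum, in gas-phase electronic energy. In the forward direction the step crosses a 3.6 kcal/mol barrier. A single starting conformer stands behind the barrier. The step ends 2.2 kcal/mol above its start, which leaves a barrier that comes to 1.4 kcal/mol for the way back. One barrier of the step, forward or back, lies near the method's error. On the energies, the verdicts are these: the guess for the barrier, 8.0 kcal/mol, turned out 4.4 kcal/mol too high, and the guess of -3.0 kcal/mol for end minus start lay 5.2 kcal/mol too low.

The transfer itself is followed along the path of H3 towards C6. At the saddle point C6-H3 is 1.58 Å, at the end 1.26 Å, and on C6-H3 at the saddle point the forecaster offered 1.68 Å, which is 0.10 Å too long. The metal side of the transfer comes next. Co3-H3 stands at 1.49 Å at the saddle point, against 1.47 Å at the start and 1.58 Å at the end, and the forecast of 1.55 Å for Co3-H3 at the transition state was 0.06 Å too long. Co3-C6 passes from 2.24 Å at the start to 2.14 Å in the transition structure and to 2.13 Å at the end. The carbon framework of the former alkene follows. C6-C5 is 1.36 Å at the start, 1.40 Å in the transition structure and 1.46 Å at the end, and Co3-C5 is 2.06 Å in the transition state and 1.98 Å at the end. The phosphine and the carbon monoxide ligands on Co3 also enter the account. Co3-P4 is 2.16 Å at the saddle point, against 2.20 Å at the start and 2.13 Å at the end, and Co3-C1 passes from 1.76 Å through 1.79 Å at the transition state to 1.82 Å. The angle Co3-H3-C6 is 88° at the saddle point. At the end H3 and C6 are held by Co3 in an agostic contact that is not drawn.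

A reader of this case keeps some limits in view. All three points were treated as singlets. Zero-point energy is left out of the electronic energies, and a hydrogen moves in this step. Forms with the ligands rearranged were not computed. No other reactive group of the molecule was tested. Which carbon ends on cobalt was set by the drawing and not found by the calculation.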